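`O=[N+]([O-])c1ccc(C[C:6]#[CH:5])cc1.Cl[B:1](Cl)[Cl:9]`

Three bonds have to be made or broken here, C5-B1, C6-Cl9 and B1-Cl9, and you can read all of them off the drawing: `O=[N+]([O-])c1ccc(C[C:6]#[CH:5])cc1.Cl[B:1](Cl)[Cl:9]>>O=[N+]([O-])c1ccc(C/[C:6](=[CH:5]/[B:1](Cl)Cl)[Cl:9])cc1`. What does that drawing tell you? C5-B1 forms, so boron ends up on C5, the terminal carbon that carries the hydrogen. C6-Cl9 forms, so the chlorine Cl9 ends up on C6, the carbon that carries the methylene link to the ring. B1-Cl9 breaks, and B1 keeps its other two chlorines. C5-C6 is drawn triple on the left and double on the right. The nitro group stands on the six-membered ring, para to the methylene carbon, and is drawn alike on both sides.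

The step drawn here, read from left to right, is a haloboration of an alkyne, boron and the halogen adding to one side over four centres.

Where does the calculation begin? The saddle point and the minima on both sides were optimised at B3LYP-D3(BJ)/def2-SVP, the geometry's own level. On those structures, PBE0-D3(BJ)/def2-TZVP and ωB97M-V/def2-TZVP are single points. You now have two open questions. What does going to each of these two levels do to the barrier? And how high is the barrier at each of the three?

One convention comes in here: unless something else is named, barriers are counted from the separated molecules and given in electronic energy, in the gas phase, at B3LYP-D3(BJ)/def2-SVP.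

Take PBE0-D3(BJ)/def2-TZVP to begin with. Set against B3LYP-D3(BJ)/def2-SVP, PBE0-D3(BJ)/def2-TZVP//B3LYP-D3(BJ)/def2-SVP moves the barrier, counted from the separated molecules, by 0.8 kcal/mol: the two values count as about the same; both barriers are in electronic energy in the gas phase.

Now turn to ωB97M-V/def2-TZVP. Set against B3LYP-D3(BJ)/def2-SVP, ωB97M-V/def2-TZVP//B3LYP-D3(BJ)/def2-SVP raises the barrier, counted from the separated molecules, by 4.8 kcal/mol; both barriers are in electronic energy in the gas phase.

How high, then, is the barrier at each level? In the calculation, the barrier in electronic energy above the separated molecules in the gas phase, always with the saddle point and the minima on both sides as optimised at B3LYP-D3(BJ)/def2-SVP, comes to 8.6 kcal/mol at B3LYP-D3(BJ)/def2-SVP, 9.4 kcal/mol at PBE0-D3(BJ)/def2-TZVP and 13.4 kcal/mol at ωB97M-V/def2-TZVP.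

You still want the energy between the two sides of the drawing. Here you meet a -23.7 kcal/mol reaction energy at B3LYP-D3(BJ)/def2-SVP in the gas phase, in electronic energy, between the separate, relaxed molecules of the two sides. Next comes a -24.6 kcal/mol reaction energy at PBE0-D3(BJ)/def2-TZVP//B3LYP-D3(BJ)/def2-SVP in the gas phase, in electronic energy, between the separate, relaxed molecules of the two sides. The third value is a -19.7 kcal/mol reaction energy at ωB97M-V/def2-TZVP//B3LYP-D3(BJ)/def2-SVP in the gas phase, in electronic energy, between the separate, relaxed molecules of the two sides.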